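`CC(C)(N)[CH:3]=[O:6].[H][H]`

Start with what sits where. The carbonyl carbon C3 carries its own hydrogen and the doubly bonded oxygen O6, and its third neighbour is a carbon bearing two methyl groups and an amino group. The amino nitrogen is bonded to that neighbour, and to neither C3 nor O6. The other partner is a bare hydrogen molecule, Ha-Hb, and the drawing shows no metal, no acid and no base beside it. The reaction as drawn is `CC(C)(N)[CH:3]=[O:6].[H][H]>>CC(C)(N)[CH2:3][OH:6]`. Reading from left to right, C3-Hb and O6-Ha form, Ha-Hb breaks, and C3-O6 drops to a single bond. At the transition state the reacting atoms form a ring of four atoms.

The forecaster reasoned that a four-centre addition of a nonpolar molecule to a polar double bond would be notoriously difficult. The hydrogen molecule should be reluctant to polarise, and its strong bond would have to give way in a geometry that would overlap poorly with both ends of the carbonyl. The forecaster argued that the amino group would do little to ease this, since it sat one atom removed from the carbonyl and was not conjugated with it. The forecaster reasoned that C3 would be the electrophilic end. Hb should then carry hydride-like character to C3, while Ha should move as a proton toward O6. The forecaster concluded that C3-Hb would develop before O6-Ha. The transition state was expected to sit roughly midway between reactant and product, with neither new bond complete. The path was expected to pass over one barrier with no intermediate plateau.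

Now to the calculation. The level is B3LYP-D3(BJ)/def2-SVP in the gas phase and the energies are given in electronic energy, unless something else is named; a barrier is counted from the complex of the two partners. Charges are IAO charges and bond orders are Wiberg bond orders in the IAO basis.

Walk the path from the reactant end. On the climb, the things to check are where Hb and Ha stand from C3 and O6, and what is left of Ha-Hb. At 21% of the stretch of the path in which the bonds change the electronic energy at B3LYP-D3(BJ)/def2-SVP in the gas phase is 41.6 kcal/mol above the complex of the two partners, with C3-Hb at 1.74 Å (bond order 0.07), O6-Ha at 1.74 Å (0.01), Ha-Hb at 0.78 Å (0.73).

What a chemist wants next is the top of the climb. Where does the transition state lie? The transition state lies at 55% of the stretch of the path in which the bonds change. And how high is it? The step carries a barrier in electronic energy above the complex of the two partners at B3LYP-D3(BJ)/def2-SVP in the gas phase that comes to 65.7 kcal/mol. Beside it stands a barrier in electronic energy above the complex of the two partners at ωB97M-V/def2-TZVP//B3LYP-D3(BJ)/def2-SVP in the gas phase that comes to 65.9 kcal/mol. The blind forecast of 78.0 kcal/mol for the barrier in electronic energy above the complex of the two partners at B3LYP-D3(BJ)/def2-SVP in the gas phase lies 12.3 kcal/mol over the calculated value. Where that top sits has an answer too: the blind forecast that the transition state would be central holds: judged by how far the bond changes have come, the transition state is central.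

At that same point, compare the breaking bond with the two new ones. At the transition state, Ha-Hb is further along than C3-Hb, and at the transition state, O6-Ha is less advanced than Ha-Hb.

Do the bonds change together or one after the other? Three marks along the path speak to that. Ha-Hb reaches half of its change at 41% of the stretch of the path in which the bonds change. C3-Hb reaches half of its change at 61% of that stretch, and O6-Ha reaches half of its change at 70% of that stretch. For the sequence of the two new bonds, the blind forecast that C3-Hb would change before O6-Ha along the path has the numbers leaning in its favour: they put C3-Hb ahead, though not by enough on every measure for a firm call. The forecast that the path would run in one stage holds: the path has a single stage.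

Past the top, the thing to check is what remains of Ha-Hb and how the new bonds at C3 and O6 stand. At 76% of the stretch of the path in which the bonds change the electronic energy at B3LYP-D3(BJ)/def2-SVP in the gas phase is 49.1 kcal/mol above the complex of the two partners, with C3-Hb at 1.36 Å (bond order 0.72), O6-Ha at 1.16 Å (0.54), Ha-Hb at 1.24 Å (0.06). The point at 76% of that stretch is not the path's end: its energy stands 70.9 kcal/mol above the minimum at the product end of the path. The whole step shows a reaction energy in electronic energy between the minima at the two ends of the path at B3LYP-D3(BJ)/def2-SVP in the gas phase that comes to -21.8 kcal/mol.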